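Every bond stays in place on both sides of the step, and one drawing serves for start and end alike: `O=C(NCCCCNC(=S)[S:2][CH:8]1[CH2:1][CH2:3][N:4]([CH3:7])[CH2:5][CH2:6]1)Nc1ccncc1`. The ring carries the methyl group C7 on N4 and, at the opposite ring carbon C8, the sulfur S2 of a dithiocarbamate chain that runs on through a urea to a pyridine ring. The moving part is the ring path C3-C1-C8-C6-C5-N4, with the bond from N4 back to C3 closing the loop. The motion is a piperidine ring leaving its chair. S2 on C8 is axial and C7 on N4 is equatorial in the starting chair. The source of geometries and energies is the neural network potential OrbMol v2. The path starts from this chair, which need not be the lower one. From the chair the ring goes over to a twist-boat.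

The forecaster took the saturated nitrogen ring as a cyclohexane-like frame and reasoned that reaching the barrier forced several torsions toward eclipsing. It judged that the start was not the best chair, yet it held that the long carbon-sulfur bond kept S2 fairly far from the hydrogens on C3 and C5. The twist-boat, it reasoned, relieved that mild strain and trimmed both the barrier and the end energy a little. It also weighed the shorter bonds to N4, whose flexing nitrogen left fewer eclipsing hydrogens about C3-N4 and C5-N4, against a small penalty if C7 turned flagpole-like in the twist-boat. The long chain with its urea and pyridine was taken to ride along far from the ring, with only some rotation at the thiocarbonyl-bearing group. Overall, the forecaster settled on a barrier just under the cyclohexane value and an end point somewhat under the usual twist-boat cost.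

All is gas phase and electronic energy, with the first minimum as the zero, where nothing else is named. The calculated path crosses a barrier of 10.9 kcal/mol in electronic energy. Only one starting conformer was followed. On the barrier in electronic energy the forecaster said 10.0 kcal/mol, which is 0.9 kcal/mol too low. The path also carries a free energy barrier of 11.1 kcal/mol at 298 K (low modes after Grimme). Counted from the start, the final form is 6.3 kcal/mol higher in electronic energy. The forecast of 4.8 kcal/mol for end minus start in electronic energy was 1.5 kcal/mol too low. The end form sits behind a return barrier of 4.6 kcal/mol in electronic energy. In free energy at 298 K, end minus start is 5.9 kcal/mol. The potential's training target was ωB97M-V/def2-TZVPD, which it reproduces approximately. Along the whole path the methyl group C7, the sulfur S2 and the long chain stay bonded to the ring as drawn. In the chair the total of the bond angles around N4 is about 335°, at the transition state 330°, in the twist-boat about 335°. The total pucker of the ring goes from 0.56 Å in the chair to 0.59 Å at the transition state and to 0.79 Å in the twist-boat. The step stops short of the other chair, which was not computed.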